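Start with the ring of five atoms at the saddle point, the ring in which every bond of this step changes, and read it off the reaction as drawn: `C=C[C:2]#[N+:1][O-:3].O=C[C:9](Cl)=[CH2:7]>>C=C[C:2]1=[N:1][O:3][CH2:7][C@@:9]1(Cl)C=O`. Which atoms are they? Three come from the nitrile oxide `C=C[C:2]#[N+:1][O-:3]` and two from the alkene `[CH2:7]=[C:9](Cl)C=O`. In the nitrile oxide you follow a chain of C2, N1 and O3: C2 is triple-bonded to N1, N1 carries the formal plus charge, and O3 carries the formal minus charge at the end of the chain. C2 also bears a vinyl group, which stands outside the ring. In the alkene, C9 is double-bonded to the methylene end C7, and C9 also bears the chlorine and the formyl group.

What has to happen to join these two molecules? The two ends of the chain, C2 and O3, each take a new neighbour, and the two carbons of the double bond, C9 and C7, are there to receive them. Which end goes to which carbon? You read that from the product `C=C[C:2]1=[N:1][O:3][CH2:7][C@@:9]1(Cl)C=O`: C2-C9 forms and O3-C7 forms. Now look at the other bonds as drawn: C2-N1 drops to a double bond, C9-C7 drops to a single bond, and the formal charges on N1 and O3 are gone. The new ring as drawn has five members and runs C2, N1, O3, C7, C9 and back to C2. The oxygen is now bonded to the methylene carbon, and C9 carries four different groups: the chlorine, the formyl group, C2 and C7. The vinyl group stays on C2 with its double bond untouched. How much does it take to cross that saddle point?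

No structure was relaxed in a solvent: each number there rests on single points at the gas-phase geometries and is set against the gas phase; energies are electronic, at B3LYP-D3(BJ)/def2-SVP, the barrier counted from the complex of the two partners; 0.5 kcal/mol or less counts as about the same. For this step the calculation finds a barrier of 16.3 kcal/mol in the gas phase. For acetonitrile, the conductor-like model leaves the barrier unchanged to the tenth of a kcal/mol; SMD leaves it unchanged to the tenth of a kcal/mol: both count as about the same as in the gas phase. For toluene, the conductor-like model leaves the barrier unchanged to the tenth of a kcal/mol; SMD raises it by 0.4 kcal/mol: both count as about the same as in the gas phase. Acetonitrile and toluene leave the barrier about where the other does, 0.0 kcal/mol apart, both in the conductor-like model. By charge is meant the IAO charge. The labelled atoms are N1, C2 and O3 of the nitrile oxide and C7 and C9 of the alkene, and at them C2-C9 and O3-C7 form, C2-N1 drops to a double bond and C9-C7 drops to a single bond, while N1-O3 is drawn as a single bond on both sides. The labelled atoms bear 0.11 e less charge, whatever its sign, at the transition state than at the reactant end of the path. In every 100 steps computed alike whose labelled atoms bear over 0.10 e less charge, signs aside, at the transition state, acetonitrile in the conductor-like model lowers the barrier in 31, raises it in 33 and leaves it about the same in 36: this step belongs to the 36 with about the same barrier; in SMD acetonitrile leaves this step's barrier about the same.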